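Let us take our time and begin with what is drawn on the board, `COC(=O)C[C:6]1=[CH:4][CH2:7]O[CH2:8]1`. The ring has five members, and one of them is an oxygen. The oxygen stands between C7 and C8, and each of these is a methylene carbon. We mark one hydrogen on each of them: H7 on C7 and H8 on C8. Across the ring from the oxygen lie C4 and C6, joined by the double bond. C4 carries one hydrogen and nothing else. C6 carries the side chain, a methylene group and then the ester group, so the ester group stands one saturated carbon away from the ring. That leaves C8 next to the substituted carbon and C7 next to the unsubstituted one. This is the one difference we can read off between the two methylene ends.

Now the other side of the arrow, where we find `COC(=O)C[c:6]1[cH:4][cH:7]o[cH:8]1` and `[H][H]`. Let us write out what has to happen. H7-C7 breaks and C8-H8 breaks. H7-H8 forms. C7-C4 rises to a double bond, C6-C8 rises to a double bond, and C4-C6 drops to a single bond. That makes two bonds that break, one that forms and three that change their order, in the same step.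

As drawn, from left to right, this step is a loss of dihydrogen from a five-membered ring (a 1,4-elimination across the ring).

What would we say from the drawing alone? One would expect the electrons of the two carbon-hydrogen bonds and of the double bond to move in a cycle. The forecaster reasoned that such a shift would need no intermediate. It concluded that the path would run in one stage with one saddle point. The forecaster argued that the two hydrogens had to come a long way to meet. It expected both carbon-hydrogen bonds to give way before the new bond paid much back, and it pictured the height of the barrier as the price of that. The forecaster judged the side chain on C6 too remote to pull the two bond changes apart. It expected C8-H8 and H7-C7 to lengthen in step. The forecaster also judged that the transition state would be central.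

Let us walk the path and see. The conventions come first: the level is B3LYP-D3(BJ)/def2-SVP in the gas phase and the energies are given in electronic energy, unless something else is named; a barrier is counted from the minimum at the reactant end of the path. For the bonds, the bond orders are of Wiberg's kind, in the IAO basis.

Where does the transition state lie? The transition state comes at 36% of the stretch of the path in which the bonds change. At that place we want the three bonds around the two moving hydrogens in view. 36% into the stretch of the path in which the bonds change, the electronic energy at B3LYP-D3(BJ)/def2-SVP in the gas phase stands at 51.7 kcal/mol above the minimum at the reactant end of the path; H7-H8 is 1.06 Å long (bond order 0.42), H7-C7 is 1.51 Å long (0.46), C8-H8 is 1.51 Å long (0.46).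

How high is this saddle point? In the calculation it means a 51.7 kcal/mol barrier in electronic energy above the minimum at the reactant end of the path at B3LYP-D3(BJ)/def2-SVP in the gas phase. Beside it we write a 54.2 kcal/mol barrier in electronic energy above the minimum at the reactant end of the path at ωB97M-V/def2-TZVP//B3LYP-D3(BJ)/def2-SVP in the gas phase. As for the height, the blind forecast of 46.0 kcal/mol for the barrier in electronic energy above the minimum at the reactant end of the path at B3LYP-D3(BJ)/def2-SVP in the gas phase was 5.7 kcal/mol too low.

Now the two bonds to carbon. Do H7-C7 and C8-H8 part one after the other? Along the path H7-C7 and C8-H8 change together. On the board we can mark where each of them stands: H7-C7 is half changed at 36% of the stretch of the path in which the bonds change, and C8-H8 is half changed at 37% of that stretch. Concerning the sequence, the blind forecast that the two bonds would change together along the path is left without a verdict here.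

How far have the bond changes come at the saddle point? The forecast that the transition state would be central holds: judged by how far the bond changes have come, the transition state is central.

And the shape of the whole profile? The forecast that the path would run in one stage holds: the path runs in one stage.

Then we go to the far side of the saddle. The same three bonds are the ones to watch there, with our eye on the pair of hydrogens. 78% into the stretch of the path in which the bonds change, the electronic energy at B3LYP-D3(BJ)/def2-SVP in the gas phase stands at 33.1 kcal/mol above the minimum at the reactant end of the path; H7-H8 is 0.78 Å long (bond order 0.87), H7-C7 is 1.94 Å long (0.09), C8-H8 is 1.93 Å long (0.09). The point at 78% of that stretch is not the path's end: its energy stands 21.0 kcal/mol above the minimum at the product end of the path. The calculation gives a reaction energy of 12.1 kcal/mol in electronic energy between the minima at the two ends of the path at B3LYP-D3(BJ)/def2-SVP in the gas phase.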